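In `CC(C)(C)O[C:6]([CH2:9][CH2:8][CH:7]=[CH2:5])=[CH2:3]` the tert-butoxy group sits on C6, which also carries the terminal methylene C3 by a double bond and the methylene C9 by a single bond. C9 is joined to C8, C8 to C7, and C7 to the terminal methylene C5 by the second double bond. The step is `CC(C)(C)O[C:6]([CH2:9][CH2:8][CH:7]=[CH2:5])=[CH2:3]>>CC(C)(C)O[C:6](=[CH2:9])[CH2:3][CH2:5][CH:7]=[CH2:8]`. C5-C3 forms and C8-C9 breaks. C7-C8 rises to a double bond and C9-C6 rises to a double bond, while C5-C7 drops to a single bond and C6-C3 drops to a single bond. At the transition state the reacting atoms form a ring of six atoms in a chair shape. Reactant and product are the same compound as drawn, `C=CCCC(=C)OC(C)(C)C`, with the labels exchanged.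

The forecaster reasoned that two identical sides should leave no energy difference between them. It expected the calculation to reach the same minimum on both sides. For the barrier, the forecaster reasoned that the oxygen lone pair on the middle carbon of one three-carbon fragment should stabilise the transition state against the ground state. The barrier was expected to lie below that of the unsubstituted parent diene. The forecaster thought that the tert-butyl group would cost next to nothing.

For what follows, energies are given in electronic energy at ωB97M-V/def2-TZVP//B3LYP-D3(BJ)/def2-SVP in the gas phase, unless something else is named, and a barrier is counted from the reactant at its lowest located minimum. From the reactant to the saddle point the calculation gives a 39.9 kcal/mol barrier in electronic energy above the reactant at its lowest located minimum at ωB97M-V/def2-TZVP//B3LYP-D3(BJ)/def2-SVP in the gas phase. On the height of this climb, the blind forecast of 30.0 kcal/mol for the barrier in electronic energy above the reactant at its lowest located minimum at ωB97M-V/def2-TZVP//B3LYP-D3(BJ)/def2-SVP in the gas phase was 9.9 kcal/mol too low. The blind forecast of 0.0 kcal/mol for the reaction energy in electronic energy between the separate, relaxed molecules of the two sides at ωB97M-V/def2-TZVP//B3LYP-D3(BJ)/def2-SVP in the gas phase was 0.8 kcal/mol too low, which counts as a hit.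

Zero-point energy is the vibrational energy that a molecule keeps even in its lowest vibrational state. With it included, the result is a 38.8 kcal/mol barrier in electronic energy with zero-point energy above the reactant at its lowest located minimum at ωB97M-V/def2-TZVP//B3LYP-D3(BJ)/def2-SVP in the gas phase. The thermal terms then lead to a 38.3 kcal/mol barrier in enthalpy above the reactant at its lowest located minimum at ωB97M-V/def2-TZVP//B3LYP-D3(BJ)/def2-SVP in the gas phase. The next kind of energy yields a 39.6 kcal/mol barrier in free energy (harmonic, 1 atm) above the reactant at its lowest located minimum at ωB97M-V/def2-TZVP//B3LYP-D3(BJ)/def2-SVP in the gas phase. With the other treatment of the low modes and the other standard state, the same saddle point stands at a 39.3 kcal/mol barrier in free energy (low modes after Grimme, 1 M) above the reactant at its lowest located minimum at ωB97M-V/def2-TZVP//B3LYP-D3(BJ)/def2-SVP in the gas phase.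

The levels of theory come next: with the saddle point and the minima on both sides kept as optimised at B3LYP-D3(BJ)/def2-SVP, the barrier in electronic energy above the reactant at its lowest located minimum in the gas phase comes to 35.3 kcal/mol at B3LYP-D3(BJ)/def2-SVP, 34.5 kcal/mol at B3LYP-D3(BJ)/6-31G(d), 39.7 kcal/mol at ωB97X-D/6-311+G(d,p), 40.1 kcal/mol at ωB97X-D/def2-TZVP and 39.9 kcal/mol at ωB97M-V/def2-TZVP. Against the level of the geometry, in electronic energy in the gas phase, the change from B3LYP-D3(BJ)/def2-SVP to B3LYP-D3(BJ)/6-31G(d)//B3LYP-D3(BJ)/def2-SVP moves the barrier, counted from the reactant at its lowest located minimum, by 0.8 kcal/mol, which counts as about the same. In electronic energy in the gas phase, the change from B3LYP-D3(BJ)/def2-SVP to ωB97X-D/6-311+G(d,p)//B3LYP-D3(BJ)/def2-SVP raises the barrier, counted from the reactant at its lowest located minimum, by 4.4 kcal/mol. In electronic energy in the gas phase, the change from B3LYP-D3(BJ)/def2-SVP to ωB97X-D/def2-TZVP//B3LYP-D3(BJ)/def2-SVP raises the barrier, counted from the reactant at its lowest located minimum, by 4.8 kcal/mol.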